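Which groups sit at the reacting atoms in `c1coc([CH2:4]/[CH:1]=[CH:6]\[CH:2]=[CH2:3])n1>>c1coc(/[CH:4]=[CH:1]\[CH:6]=[CH:2]/[CH3:3])n1`? On the left, C4 is a methylene carbon that bears H4 and one further hydrogen. It is joined to C1 of an open chain and to the ring carbon that lies between the ring oxygen and the ring nitrogen. At the far end of the chain, C3 is a terminal methylene carbon, doubly bonded to C2. C1, C6 and C2 each bear one hydrogen and no other group.

The step drawn here, read from left to right, is a [1,5]-sigmatropic hydrogen shift.

What is the ring? It is an oxazole of five atoms: one oxygen, one nitrogen and three carbons. None of its bonds stands on the list of those that change, and it remains a substituent on both sides of the arrow.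

What does the chain look like in the reactant? Its five carbons run in the order C4, C1, C6, C2, C3, with double bonds at C1-C6 and C2-C3 and a single bond between them at C6-C2.

Which bonds to hydrogen change? H4-C4 breaks and H4-C3 forms, so H4 passes from one end of the chain to the other.

What happens along the carbon skeleton? C1-C6 drops to a single bond and C2-C3 drops to a single bond, while C4-C1 rises to a double bond and C6-C2 rises to a double bond. No carbon-carbon bond forms or breaks.

What is new in the product? C4 now bears one hydrogen and stands in a double bond directly on the ring, and C3 bears three hydrogens as a methyl group.

Barriers from the reactant at its lowest located minimum, in electronic energy, in the gas phase, on geometries optimised at B3LYP-D3(BJ)/def2-SVP. Between B3LYP-D3(BJ)/def2-SVP and ωB97M-V/def2-TZVP this step's barrier moves by +5.4 kcal/mol: from 32.8 kcal/mol to 38.2 kcal/mol. That move has a median of +3.3 kcal/mol in its class (502 steps computed alike) and runs from +0.8 kcal/mol to +4.5 kcal/mol in eight of ten: this step lies over the upper end of that span. For a next step of this class computed alike: add the class's median to the barrier at B3LYP-D3(BJ)/def2-SVP and allow for 2.5 kcal/mol: so near the sum came to the barrier at ωB97M-V/def2-TZVP in eight of ten or more of these steps. For this step the sum is 36.1 kcal/mol and the barrier at ωB97M-V/def2-TZVP 38.2 kcal/mol: 2.1 kcal/mol apart, within the allowance.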